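A: Here is the step as drawn: `C[CH2:8]/[CH:4]=[N:3]\[C:7](ON)=[CH2:2]>>C[CH2:8][CH2:2][C:7](ON)=[N+:3]=[CH-:4]`. The forecaster reasoned that C8 was shifting from one end of the chain C4, N3, C7, C2 to the other.

B: What do the structures themselves say?

A: C8 sits on C4 in the reactant, and C2 is the methylene end on C7. C8-C4 breaks and C8-C2 forms. C7-C2 drops to a single bond, and C7-N3 rises to a double bond. The aminooxy group on C7 and the methyl group on C8 stay as they are.

B: Did the forecaster think such a shift would be easy?

A: The forecaster mistakenly judged a thermal shift of this kind orbital-symmetry disfavoured; with the N3 lone pair taking part, the shift is formally allowed. It reasoned that a saturated carbon could not easily relieve that supposed penalty. Both partial bonds to C8 should then be long and weak at the transition state. On that premise, the barrier should exceed that of an allowed sigmatropic step.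

B: And what did it make of the product end?

A: The forecaster pictured the product as a dipole with a formally cationic nitrogen and a carbanion end. It reasoned that this was far less stable than the neutral reactant, so the step should be strongly uphill.

B: What did that mean for the saddle point?

A: The forecaster concluded that an uphill step should have a late transition state. It expected the forming C8-C2 to be shorter there than the breaking C8-C4. It expected the barrier to reflect the supposedly forbidden shift and the climb to the dipole as well.

B: Now the calculation. What kind of path does it find?

A: The path has a single stage, and its saddle point has a single imaginary frequency of 671i cm-1.

B: Start with the bond that forms.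

A: The optimised structures have C8-C2 measuring 1.53 Å at the product end of the path and C8-C2 measuring 2.13 Å at the transition state. The forecast of 2.05 Å for C8-C2 came out 0.08 Å too short, which counts as a hit.

B: And the bond that breaks?

A: Here the optimised structures have C8-C4 measuring 1.51 Å at the reactant end of the path and C8-C4 measuring 2.30 Å at the transition state. The forecast of 2.35 Å for C8-C4 came out 0.05 Å too long, which counts as a hit.

B: How far have the bonds come at that point?

A: First a convention: by bond order is meant the Wiberg bond order in the IAO basis, by charge the IAO charge, at B3LYP-D3(BJ)/def2-SVP. The two bonds at C8 show a C8-C2 bond order of 0.49 at the transition state and a C8-C4 bond order of 0.41. Along the backbone stand a C7-C2 bond order of 1.35 and a C7-N3 bond order of 1.31.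

B: How is the stretching divided in the imaginary mode?

A: C8-C2 makes up 60% of the stretching of the two forming and breaking bonds in the imaginary mode, and C8-C4 makes up 40% of the stretching of the two forming and breaking bonds in the imaginary mode.

B: And in terms of progress?

A: C8-C2 has covered 48% of the way to its product bond order at the transition state, and C8-C4 has covered 59% of the way to its product bond order. On average the two forming and breaking bonds stand at 54% of their change in bond order, and the computed structure has a synchronicity of 0.90 at the transition state. The blind forecast that the transition state would be late does not hold: this is a central transition state.

B: What about the charges on the three carbons?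

A: The calculation pairs C4 with a charge of 0.05 e at the reactant end of the path with C4 with a charge of -0.12 e at the transition state. For the carbon that moves, the pair is C8 with a charge of -0.26 e at the reactant end of the path and C8 with a charge of -0.25 e at the transition state. At the methylene end stand C2 with a charge of -0.38 e at the reactant end of the path and C2 with a charge of -0.31 e at the transition state.

B: Then the energies. What is the convention, and where does the product end lie?

A: For the convention, energies are given in electronic energy at ωB97M-V/def2-TZVP//B3LYP-D3(BJ)/def2-SVP in the gas phase, unless something else is named, and a barrier is counted from the minimum at the reactant end of the path. The calculation gives a reaction energy of 30.3 kcal/mol in electronic energy between the minima at the two ends of the path at ωB97M-V/def2-TZVP//B3LYP-D3(BJ)/def2-SVP in the gas phase.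

B: And how high is the barrier?

A: In the calculation, keeping the structures of the saddle point and of the minima on both sides as B3LYP-D3(BJ)/def2-SVP gave them, the barrier in electronic energy above the minimum at the reactant end of the path in the gas phase is 88.5 kcal/mol at B3LYP-D3(BJ)/def2-SVP, 92.7 kcal/mol at M06-2X/def2-TZVP and 91.5 kcal/mol at ωB97M-V/def2-TZVP. The blind forecast of 52.0 kcal/mol for the barrier in electronic energy above the minimum at the reactant end of the path at ωB97M-V/def2-TZVP//B3LYP-D3(BJ)/def2-SVP in the gas phase came out 39.5 kcal/mol too low.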